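I read the drawing first: `C[Si](C)(C)[CH:1]=[N+:2]=[N-:3].C[C:7]#[C:6]C(F)F>>C[Si](C)(C)[C@H:1]1[N:2]=[N:3][C:7](C)=[C:6]1C(F)F`.

On the left stand two molecules. The first is a diazo compound, `C[Si](C)(C)[CH:1]=[N+:2]=[N-:3]`. Its carbon C1 carries a trimethylsilyl group and one hydrogen. C1 is bonded to N2, and N2 to the terminal nitrogen N3. N2 carries the formal plus charge and N3 the formal minus charge. The second is an alkyne, `C[C:7]#[C:6]C(F)F`. Its triple bond joins C6 and C7. C7 carries a methyl group. C6 carries a difluoromethyl group. The two ends of the triple bond differ.

On the right I count one molecule, `C[C:7]1=[C:6](C(F)F)[C@@H:1]([Si](C)(C)C)[N:2]=[N:3]1`. Its ring holds five atoms. I walk round it: C1, N2, N3, C7, C6 and back to C1. The trimethylsilyl group stays on C1, the methyl group on C7, the difluoromethyl group on C6.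

Two bonds form: C1-C6 and N3-C7. C1-N2 drops to a single bond. C6-C7 is drawn triple on the left and double on the right. N2-N3 is drawn double on both sides. The formal charges are gone on the right.

The step drawn here, read from left to right, is a 1,3-dipolar cycloaddition of a diazo compound to an alkyne.

Open for me are the height of the barrier and the place of the transition state.

I fix my terms now. Unless something else is named, barriers are counted from the complex of the two partners and given in electronic energy, in the gas phase, at B3LYP-D3(BJ)/def2-SVP. Bond orders are Wiberg bond orders in the IAO basis.

I look at the two forming bonds, C1-C6 and N3-C7. 1% of the way along the stretch of the path in which the bonds change, the electronic energy at B3LYP-D3(BJ)/def2-SVP in the gas phase lies 9.0 kcal/mol above the complex of the two partners; C1-C6 measures 2.64 Å (bond order 0.06), N3-C7 measures 2.64 Å (0.06).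

How high is the climb? The climb comes out as a 16.8 kcal/mol barrier at B3LYP-D3(BJ)/def2-SVP in the gas phase, in electronic energy, above the complex of the two partners. Beside it stands a 19.0 kcal/mol barrier at ωB97M-V/def2-TZVP//B3LYP-D3(BJ)/def2-SVP in the gas phase, in electronic energy, above the complex of the two partners.

Where does the transition state lie? The transition state is reached at 34% of the stretch of the path in which the bonds change.

How far have the two forming bonds come there? At the transition state the two forming bonds stand, on average, at 26% of their change in bond order; under 40% counts as early and over 60% as late, so it is early; the per cent of the stretch measures something else, the place on the way. Along the path the bonds change in one stage.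

I go to the other end of the stretch and take C1-C6 and N3-C7 again. 99% of the way along the stretch of the path in which the bonds change, the electronic energy at B3LYP-D3(BJ)/def2-SVP in the gas phase lies 41.0 kcal/mol below the complex of the two partners; C1-C6 measures 1.52 Å (bond order 1.04), N3-C7 measures 1.48 Å (1.09).

From the point at 99% of that stretch the energy has 9.8 kcal/mol yet to fall to the minimum at the product end of the path. The calculation gives a reaction energy of -50.8 kcal/mol at B3LYP-D3(BJ)/def2-SVP in the gas phase, in electronic energy, between the minima at the two ends of the path.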